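The question: for the step `c1cc([C@H](C(C(O)=O)C(=O)O)/[CH:2]=[C:5](\c2c[nH]c3ccccc23)[O:8][CH2:4][CH:3]=[CH2:6])ccc1>>c1c([C@H](C(C(=O)O)C(=O)O)[C@@H:2]([C:5](c2c3c([nH]c2)cccc3)=[O:8])[CH2:6][CH:3]=[CH2:4])cccc1`, how large is the barrier, and how long are C6-C2 and C4-O8 at the transition state?

The forecaster could see the structures, the bonds that change, the level of calculation and the medium, and it could see no number from the calculation. In the reactant, O8 joins C5 to the allyl unit of C4, C3 and C6, with C3 and C6 doubly bonded. C5 carries an indole ring through that ring's third carbon and is doubly bonded to C2. C2 carries a carbon bearing a phenyl ring and a further carbon with two carboxylic acid groups. In the product, C6 is bonded to C2, C3 and C4 are doubly bonded, and C5 is a ketone carbon bearing O8. The drawn structures require C6-C2 to form and C4-O8 to break. What happens here is a Claisen shift of an allyl enol ether.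

The forecaster reasoned that the indole ring on C5 should stabilise the developing carbonyl group. It expected a polarised transition state resembling an enolate paired with an allyl cation. That effect should lower the barrier. The forecaster judged that the phenyl and malonic acid substituent on C2 would obstruct the approach of C6 and offset part of that gain. The forecaster expected the indole ring to act as a donor and stretch C4-O8 at the transition state. It expected the obstructed C6-C2 bond to remain long there.

Both energies and geometries were obtained with the neural network potential OrbMol v2. The zero is the minimum on the reactant side, in gas-phase electronic energy.

The calculation puts the step at a barrier of 30.4 kcal/mol. The blind forecast of 25.0 kcal/mol for the barrier was 5.4 kcal/mol too low. The whole step comes with a reaction energy of -18.1 kcal/mol, from one end of the path to the other. The barrier comes from a single initial conformer.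

The bonds that form and break come next. The bond orders are Wiberg values, computed with GFN2-xTB. The transition state has C6-C2 with a bond order of 0.35 at the transition state and C4-O8 with a bond order of 0.45. In the reactant C5-C2 and C6-C3 are drawn as double bonds, and in the product O8-C5 and C3-C4 are. The transition state has C5-C2 with a bond order of 1.41 at the saddle point and C6-C3 with a bond order of 1.53. Beside them it has O8-C5 with a bond order of 1.36 and C3-C4 with a bond order of 1.38.

Two distances remain. The reactant has a C4-O8 length of 1.43 Å at the path's reactant end, and the transition state has C4-O8 measuring 1.89 Å at the saddle. The forecast of 2.05 Å for C4-O8 ended up 0.16 Å too long. For the new carbon-carbon bond, the product has a C6-C2 separation of 1.55 Å at the product end, and the transition state has C6-C2 of length 2.22 Å in the transition state. The guess of 2.40 Å for C6-C2 came out 0.18 Å too long. The potential stands in for ωB97M-V in def2-TZVPD. The energy of the saddle point was lowered by three tenths of a kcal/mol, to match DFT on like steps.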